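Student: How high is the barrier for this ketene and aldehyde, and does it have just one value?

Tutor: Let us begin with the drawing: `CO[C:8](C)=[C:6]=O.C1CC([CH:4]=[O:2])C1>>CO[C@@:8]1(C)[C:6](=O)[O:2][C@H:4]1C1CCC1`. C8 carries a methoxy group and a methyl group. C6 is the central carbon of the ketene, double-bonded to C8 and to its own oxygen. C4 is the aldehyde carbon, and it carries the cyclobutyl group, a hydrogen and the doubly bonded O2. The product on the right has a four-membered ring. In the step, C8-C4 forms and C6-O2 forms, while C8-C6 drops to a single bond and C4-O2 drops to a single bond.

The step drawn here, read from left to right, is a [2+2] cycloaddition of a ketene with a carbonyl compound to a beta-lactone.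

From these structures, the forecaster pictured the aldehyde oxygen taking C6 and C8 attacking C4. It expected the methoxy group to make C8 a stronger nucleophile. The forecaster reasoned that the aldehyde oxygen would be a weak nucleophile with no Lewis acid present. It judged that this weakness should set the height of the barrier. The forecaster thought that trading two pi bonds for two new single bonds should release a good deal of energy. It expected the strong aldehyde pi bond and the small new ring to take back a large share of that gain.

Now we can put energies on the step. Barriers are counted from the separated molecules; unless something else is named they are given in electronic energy, in the gas phase, at ωB97M-V/def2-TZVP//B3LYP-D3(BJ)/def2-SVP. The calculation finds a 14.9 kcal/mol barrier in electronic energy above the separated molecules at ωB97M-V/def2-TZVP//B3LYP-D3(BJ)/def2-SVP in the gas phase. The blind forecast of 31.0 kcal/mol for the barrier in electronic energy above the separated molecules at ωB97M-V/def2-TZVP//B3LYP-D3(BJ)/def2-SVP in the gas phase was 16.1 kcal/mol too high.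

Student: And if the two partners meet first?

Tutor: The same saddle point then has a 19.7 kcal/mol barrier in electronic energy above the complex of the two partners at ωB97M-V/def2-TZVP//B3LYP-D3(BJ)/def2-SVP in the gas phase. How far apart do the two zeros lie? Counted from the complex of the two partners the barrier in electronic energy at B3LYP-D3(BJ)/def2-SVP in the gas phase is 6.8 kcal/mol higher than counted from the separated molecules. Keep basis-set superposition in mind: with a double-zeta basis, partners that sit close use each other's basis functions, so the complex and the saddle point both come out a few kcal/mol too low relative to the separated molecules.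

Next, keep the geometries and change the method. The barrier in electronic energy above the separated molecules in the gas phase, always with the saddle point and the minima on both sides as optimised at B3LYP-D3(BJ)/def2-SVP, comes to 9.7 kcal/mol at B3LYP-D3(BJ)/def2-SVP, 13.5 kcal/mol at B3LYP-D3(BJ)/def2-TZVP, 15.8 kcal/mol at M06-2X/6-311+G(d,p), 17.3 kcal/mol at ωB97X-D/def2-TZVP and 14.9 kcal/mol at ωB97M-V/def2-TZVP. Each method can also be set against the level of the geometries. Here, in electronic energy in the gas phase, the change from B3LYP-D3(BJ)/def2-SVP to B3LYP-D3(BJ)/def2-TZVP//B3LYP-D3(BJ)/def2-SVP raises the barrier, counted from the separated molecules, by 3.8 kcal/mol. Likewise, in electronic energy in the gas phase, the change from B3LYP-D3(BJ)/def2-SVP to M06-2X/6-311+G(d,p)//B3LYP-D3(BJ)/def2-SVP raises the barrier, counted from the separated molecules, by 6.1 kcal/mol. Finally, in electronic energy in the gas phase, the change from B3LYP-D3(BJ)/def2-SVP to ωB97X-D/def2-TZVP//B3LYP-D3(BJ)/def2-SVP raises the barrier, counted from the separated molecules, by 7.6 kcal/mol.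

So where does the step lead? The path has a reaction energy of -35.1 kcal/mol in electronic energy between the minima at the two ends of the path at B3LYP-D3(BJ)/def2-SVP in the gas phase. It also has a reaction energy of -38.4 kcal/mol in electronic energy between the minima at the two ends of the path at ωB97M-V/def2-TZVP//B3LYP-D3(BJ)/def2-SVP in the gas phase. The two sides show a reaction energy of -45.1 kcal/mol in electronic energy between the separate, relaxed molecules of the two sides at ωB97M-V/def2-TZVP//B3LYP-D3(BJ)/def2-SVP in the gas phase. On the overall energy, the blind forecast of -22.0 kcal/mol for the reaction energy in electronic energy between the separate, relaxed molecules of the two sides at ωB97M-V/def2-TZVP//B3LYP-D3(BJ)/def2-SVP in the gas phase was 23.1 kcal/mol too high.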